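Look at what sits on the reacting atoms in `N/[CH:2]=[CH:6]\[N:5](N)[CH:1]=O>>N[CH:2]([CH:1]=O)/[CH:6]=[N:5]\N`. C2 carries an amino group and one hydrogen, and a double bond joins it to C6. C6 carries one hydrogen, and its other neighbour is N5. N5 has three neighbours: C6, the nitrogen of a second amino group, and C1. C1 is the carbon of a formyl group, with one hydrogen and a doubly bonded oxygen. So the starting material is a two-carbon alkene with an amino group at one end and, at the other end, a nitrogen that bears both an amino group and a formyl group.

The steps of its class are taken from two public data sets and computed anew: those in which the same pattern of bonds between the same elements forms, breaks and changes in order.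

In this step the formyl group leaves N5 and ends up on C2, the alkene carbon that bears the amino group. Four bonds change, all among C1, C2, C6 and N5, of which three are carbons and one is a nitrogen. N5-C1 breaks. C1-C2 forms. N5-C6 rises to a double bond. C6-C2 drops to a single bond. At the saddle point the reacting atoms form a ring of four atoms.

The formyl group arrives unchanged: the hydrogen on C1 and the doubly bonded oxygen are there on both sides of the arrow. The nitrogen-nitrogen bond is drawn single on both sides, and no hydrogen changes places as drawn. The product is an aldehyde: C2 now bears the formyl group beside its amino group, its hydrogen and C6, and N5, with its amino group, now has two neighbours.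

Barriers from the minimum at the reactant end of the path, in electronic energy, in the gas phase, on geometries optimised at B3LYP-D3(BJ)/def2-SVP. -0.6 kcal/mol: by so much this step's barrier moves from M06-2X/def2-TZVP, 67.6 kcal/mol, to ωB97M-V/def2-TZVP, 67.0 kcal/mol. Of its class 196 steps are computed alike: for them that move has a median of -1.6 kcal/mol, and eight of ten lie between -2.2 kcal/mol and 0.0 kcal/mol: this step lies inside that span. In eight of ten or more of these steps the class's median, added to the barrier at M06-2X/def2-TZVP, gave the barrier at ωB97M-V/def2-TZVP to within 1.6 kcal/mol: on a next step of the class computed alike allow for that much. On this step itself 67.6 kcal/mol with the median added gives 66.0 kcal/mol, 1.0 kcal/mol from the 67.0 kcal/mol at ωB97M-V/def2-TZVP: within that allowance; without the median added the miss is 0.6 kcal/mol; this step is one of the 196 steps counted.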